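Bonds to account for in `CCC[NH2+:1][BH3-:8].FC[CH:9]=[O:4]>>CCC[NH:1][BH2:8].FC[CH2:9][OH:4]`: H1-O4 and H8-C9 form, while H1-N1 and B8-H8 break. So H8 moves from B8 to C9, and H1 moves from N1 to O4. C9-O4 drops to a single bond. Both hydrogens start on the amine borane, one on boron and one on nitrogen, and both end on the carbonyl group, one on carbon and one on oxygen. On the left, N1 carries a formal plus and B8 a formal minus; on the right, both are neutral as drawn. The propyl chain on N1 and the fluoromethyl group on C9 stay intact in the drawing. Two molecules stand on the left and two on the right.

As drawn, from left to right, this step is a transfer of two hydrogens from an amine borane to a carbonyl group.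

Note to self: "the barrier" of this step is one saddle point and several numbers, all correct. How high is that saddle point? Counted from where, and in which kind of energy? How far apart do the kinds of energy lie? What does the standard state do to a free energy? And where does the step end up?

Convention for these notes: here the level is ωB97M-V/def2-TZVP//B3LYP-D3(BJ)/def2-SVP in the gas phase, energies are told in electronic energy and a barrier is measured from the separated molecules, save where something else is named. On that footing the step has a barrier of 3.0 kcal/mol above the separated molecules, in electronic energy at ωB97M-V/def2-TZVP//B3LYP-D3(BJ)/def2-SVP in the gas phase.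

Now the walk through the kinds of energy: same saddle point, same separated molecules at the zero, one new kind at each stop. Zero-point energy comes in at the next stop, where the step has a barrier of 3.2 kcal/mol above the separated molecules, in electronic energy with zero-point energy at ωB97M-V/def2-TZVP//B3LYP-D3(BJ)/def2-SVP in the gas phase. Going from electronic energy to electronic energy with zero-point energy at B3LYP-D3(BJ)/def2-SVP in the gas phase moves the barrier, counted from the separated molecules, by 0.2 kcal/mol: the two values count as about the same. Enthalpy is the next stop, with a barrier of 2.2 kcal/mol above the separated molecules, in enthalpy at ωB97M-V/def2-TZVP//B3LYP-D3(BJ)/def2-SVP in the gas phase. Going from electronic energy to enthalpy at B3LYP-D3(BJ)/def2-SVP in the gas phase moves the barrier, counted from the separated molecules, by 0.8 kcal/mol: the two values count as about the same.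

Free energy is the stop after that, and here the step has a barrier of 15.6 kcal/mol above the separated molecules, in free energy (harmonic, 1 atm) at ωB97M-V/def2-TZVP//B3LYP-D3(BJ)/def2-SVP in the gas phase. Going from electronic energy to free energy (harmonic, 1 atm) at B3LYP-D3(BJ)/def2-SVP in the gas phase raises the barrier, counted from the separated molecules, by 12.6 kcal/mol. The treatment of low modes is the next switch, and it brings a barrier of 16.3 kcal/mol above the separated molecules, in free energy (low modes after Grimme, 1 atm) at ωB97M-V/def2-TZVP//B3LYP-D3(BJ)/def2-SVP in the gas phase.

That leaves the standard state. The standard state of a free energy is the reference concentration at which each species is counted. With the harmonic treatment, this choice brings a barrier of 13.7 kcal/mol above the separated molecules, in free energy (harmonic, 1 M) at ωB97M-V/def2-TZVP//B3LYP-D3(BJ)/def2-SVP in the gas phase. With the Grimme treatment, it brings a barrier of 14.4 kcal/mol above the separated molecules, in free energy (low modes after Grimme, 1 M) at ωB97M-V/def2-TZVP//B3LYP-D3(BJ)/def2-SVP in the gas phase.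

Last, the end of the path. The step shows a reaction energy of -17.4 kcal/mol between the minima at the two ends of the path, in electronic energy at ωB97M-V/def2-TZVP//B3LYP-D3(BJ)/def2-SVP in the gas phase. It also has a reaction energy of -15.7 kcal/mol between the minima at the two ends of the path, in electronic energy at B3LYP-D3(BJ)/def2-SVP in the gas phase.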